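I read the ring as drawn in `O=C1OC[O:2][CH2:5]1`. It has five members. C5 is a methylene carbon that carries H5a and H5b. One of its ring neighbours is the ether oxygen O2. The other is the carbonyl carbon of the ester group.

Now the products, `[H][H]` and `[O-]C1=[C:5]=[O+:2]CO1`. Both hydrogens have left the same carbon. So C5-H5b breaks, C5-H5a breaks, and H5b-H5a forms. C5 is drawn with two double bonds, one of them to O2, which bears a formal positive charge. The former carbonyl oxygen bears the negative one.

The reacting atoms C5, H5a and H5b close a ring of three at the saddle point. What do I want to know? How unequal are the two breaking bonds there? How close do the two hydrogens sit?

The energies at B97-D3/def2-mSVP are electronic energies in the gas phase, each side as the set optimised it, the molecules of a side together as one complex: the energies and the saddle point come from the data set of Grambow, Pattanaik and Green, which checked that the motion of the imaginary mode fits the bonds that change and reports no path followed down from the saddle point. Ours, at B3LYP-D3(BJ)/def2-SVP on the set's geometries, are the bond orders (Wiberg, IAO basis), the IAO charges and any energy named at that level.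

On the two breaking bonds I note that C5-H5a at the transition state, 1.28 Å, is shorter than C5-H5b, 1.87 Å. In the reactant they are a matched pair, with C5-H5b at 1.11 Å in the reactant and C5-H5a at 1.10 Å. The two hydrogens come next, and the optimised saddle point has H5b-H5a at 0.94 Å at the transition state. For contrast I set beside it H5b-H5a at 0.75 Å in the products' complex.

Lengths are one measure. How far has each bond changed in bond order? I take them one by one: C5-H5b stands at 54% of its change in bond order at the transition state. For the other pair, at the transition state, C5-H5a and H5b-H5a are about equally far along. Does O2 take part? The computed picture shows a bond order of 1.28 for C5-O2 at the transition state.

Where does the saddle point stand between the two sides? Here this is a central transition state.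

Now the energies. How high is the climb? The calculation finds a barrier above the reactant that comes to 82.5 kcal/mol. The two sides compare through a 71.7 kcal/mol reaction energy. For the way back there remains a reverse barrier above the products' complex that comes to 10.7 kcal/mol.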